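The structures as drawn: `Clc1ccccc1[N:1]=[C:2]=[N:3]c1ccccc1Cl.[O:10]=[CH:7][OH:6]>>Clc1ccccc1[NH:1]/[C:2](=[N:3]/c1ccccc1Cl)[O:10][CH:7]=[O:6]`. N1 and N3 each carry a benzene ring with a chlorine on the ring carbon next to the point of attachment, and C2 sits between these two nitrogens, double-bonded to both. In the other molecule, C7 carries one hydrogen, the carbonyl oxygen O10 and the hydroxyl oxygen O6, and O6 holds H6.

The step drawn here, read from left to right, is an addition of a carboxylic acid to a carbodiimide over a ring of six, giving the O-acylisourea.

Partner A is `Clc1ccccc1[N:1]=[C:2]=[N:3]c1ccccc1Cl`, which bears N1, C2 and N3, and partner B is `[O:10]=[CH:7][OH:6]`, which bears H6, O6, C7 and O10.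

Two bonds form and one breaks: H6 leaves O6, so O6-H6 breaks and N1-H6 forms, while O10 attaches to C2, so C2-O10 forms. The carbonyl role passes from one oxygen to the other: C7-O6 rises to a double bond and O10-C7 drops to a single bond. N1-C2 also drops to a single bond.

That leaves several open questions. How far have the three bonds come at the transition state? Do the two bonds at H6 change as a pair? Which partner gives up charge? What does the shape change cost, and how high is the barrier?

The optimised saddle point has lengths of 1.26 Å for N1-H6 and 2.00 Å for C2-O10 and 1.24 Å for O6-H6 at the transition state. For scale, take O6-H6 measuring 0.99 Å at the reactant end of the path, then N1-H6 measuring 1.02 Å at the product end of the path and C2-O10 measuring 1.41 Å.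

Lengths alone give no direct measure of progress, so bond orders come in here. By bond order is meant the Wiberg bond order in the IAO basis, by charge the IAO charge, at B3LYP-D3(BJ)/def2-SVP. N1-H6 stands at 51% of its change in bond order at the transition state, and O6-H6 stands at 50% of its change in bond order. C2-O10 stands at 31% of its change in bond order. Now the pair at H6: at the transition state, N1-H6 and O6-H6 are about equally far along, and along the path N1-H6 and O6-H6 change together. For the step as a whole, on average the three forming and breaking bonds stand at 44% of their change in bond order at the transition state, and the saddle point is central. Along the path the bonds change in one stage.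

What actually moves as the molecules cross the saddle point? The structure has a single imaginary frequency of 1162i cm-1. N1-H6 makes up 48% of the stretching of the three forming and breaking bonds in the imaginary mode, and O6-H6 makes up 51% of the stretching of the three forming and breaking bonds in the imaginary mode. For the third bond, C2-O10 makes up 1% of the stretching of the three forming and breaking bonds in the imaginary mode.

Now for the charge. At the saddle point, partner A has given up 0.09 e of charge at the transition state, and partner B has taken up 0.09 e of charge at the transition state. On the orbital side, the gap from the HOMO of partner B to the LUMO of partner A at B3LYP-D3(BJ)/def2-SVP, 6.7 eV, is larger than the gap from the HOMO of partner A to the LUMO of partner B at B3LYP-D3(BJ)/def2-SVP, 6.0 eV.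

That brings us to the energy. Energies are given in electronic energy at ωB97M-V/def2-TZVP//B3LYP-D3(BJ)/def2-SVP in the gas phase and a barrier is counted from the separated molecules, unless something else is named. What does it cost to bend each partner into shape, and what comes back once they interact? In the calculation, the 23.2 kcal/mol of electronic energy to distort partner A, the 26.9 kcal/mol of electronic energy to distort partner B and the electronic interaction energy of -45.8 kcal/mol between them add up to the barrier of 4.3 kcal/mol in electronic energy above the separated molecules at B3LYP-D3(BJ)/def2-SVP in the gas phase.

How high is the climb with the energies used throughout this account? The calculation gives a barrier that comes to 10.9 kcal/mol in electronic energy above the separated molecules at ωB97M-V/def2-TZVP//B3LYP-D3(BJ)/def2-SVP in the gas phase.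

And where does the step end? The two sides are separated by a -17.1 kcal/mol reaction energy in electronic energy between the separate, relaxed molecules of the two sides at ωB97M-V/def2-TZVP//B3LYP-D3(BJ)/def2-SVP in the gas phase.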